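How far along its path does the saddle point of the step `[BH3-:3][NH3+:7].CC(=O)OC[C:6](C1CC1)=[O:1]>>[BH2:3][NH2:7].CC(=O)OC[C@@H:6](C1CC1)[OH:1]` lie, and where does that place the step among those of its class?

H7-O1 forms, H3-C6 forms, H7-N7 breaks and B3-H3 breaks. One partner is `[BH3-:3][NH3+:7]`, in which boron B3 and nitrogen N7 are joined to each other and each carries three hydrogens. Boron is drawn with a negative formal charge and nitrogen with a positive one. H3 is among the hydrogens on B3, and H7 is among those on N7. The other partner is `CC(=O)OC[C:6](=[O:1])C1CC1`, a ketone whose carbonyl group joins C6 to O1. Beside O1, C6 carries two groups: a cyclopropyl group and a methylene group. That methylene carbon is bonded to the oxygen of an acetate ester, so the ester group stands next to the carbonyl carbon with the methylene carbon and one oxygen between them. The cyclopropyl ring has three carbon atoms, and the drawing changes none of its bonds. The bonds of the ester group also stay as drawn.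

The step drawn here, read from left to right, is a transfer of two hydrogens from an amine borane to a carbonyl group.

B3 and N7 are neighbours in one molecule, and C6 and O1 are neighbours in the other. H3 moves from B3 to C6, and H7 moves from N7 to O1. C6-O1 drops to a single bond, and O1 becomes a hydroxyl oxygen carrying the former H7. C6 then bears four different substituents: the former H3, the hydroxyl group, the cyclopropyl group and the methylene group. It is drawn as a stereocentre in `CC(=O)OC[C@H](O)C1CC1`, a secondary alcohol that keeps its acetate ester. Counting atoms, the ketone takes up two hydrogens and the amine borane gives up two. What is left of the amine borane is `[BH2:3][NH2:7]`, where B3 and N7 each hold two hydrogens and neither atom has a formal charge. B3-N7 is drawn as a single line on both sides of the reaction. The four bond changes belong to the same step. What remains is how far they have come at the saddle point, and how this step stands beside the others of its class.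

Energies are electronic, at B3LYP-D3(BJ)/def2-SVP in the gas phase, counted from the complex of the two partners; how far a bond has come means the share made of its change in Wiberg bond order between the path's two ends. 15.9 kcal/mol up to the saddle point, -11.8 kcal/mol from end to end of the path. The saddle point in numbers: H7-O1 1.34 Å (bond order 0.32), H3-C6 1.33 Å (bond order 0.47), H7-N7 1.18 Å (bond order 0.57) and B3-H3 1.40 Å (bond order 0.45). There the four forming and breaking bonds have come 44% of their way on the mean; in its class, 235 steps computed alike, the median is 38% and eight of ten lie between 34% and 40%: this step lies over the upper end of that span. Of these steps the half with a reaction energy of -17.5 kcal/mol or under has its saddle points at a median of 36%, the other half at 39%: in this class the bonds have come less far at the saddle points of the more downhill steps; this step is of the less downhill half. Three classes computed alike, in the order of their median reaction energies, each with that median and with the median of how far the bonds have come at its saddle points: 92 steps of the kind a hydroboration of an alkyne by a free monomeric borane, boron and hydrogen adding to one side over four centres: -48.9 kcal/mol, 28%; this step's own class, 235 steps: -17.5 kcal/mol, 38%; 389 steps of the kind a cheletropic loss of carbon monoxide from a cyclic ketone to a diene: +28.9 kcal/mol, 58%. A next step of this step's class has 4 points to allow for around the class's median: eight of ten or more of its steps keep within that; less far the more downhill that next step is.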